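`C/[N+:3]([O-:4])=[CH:5]/c1cccs1.COC(=O)OC[C:7]#[CH:6]`

Notes to self, groups at the reacting atoms as drawn. N3 carries a methyl group and a formal plus charge, and O4, bonded to it, carries a formal minus charge and no other group. C5 is double-bonded to N3 and bears one hydrogen and a thiophene ring, attached through the ring carbon next to sulfur. So the thiophene sits directly on a reacting carbon and the methyl directly on the reacting nitrogen. In the other molecule, C6 is the alkyne end and bears one hydrogen. C7 is the inner alkyne carbon and bears a methylene group. That methylene is bonded to an oxygen of a methyl carbonate, so the carbonate stands next to C7 with the methylene in between, and its carbonyl carbon is three bonds from C7.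

The whole reaction: `C/[N+:3]([O-:4])=[CH:5]/c1cccs1.COC(=O)OC[C:7]#[CH:6]>>COC(=O)OC[C:7]1=[CH:6][C@H:5](c2cccs2)[N:3](C)[O:4]1`.

The step drawn here, read from left to right, is a 1,3-dipolar cycloaddition of a nitrone to an alkyne.

Now the bookkeeping, atom by atom. C5-C6 forms, joining the carbon with the thiophene to the alkyne end that bears hydrogen. O4-C7 forms, joining the nitrone oxygen to the alkyne carbon that bears the methylene. C5-N3 drops to a single bond. C6-C7 is drawn triple in the alkyne and double in the product. The new ring of the product runs N3, O4, C7, C6, C5, and back to N3. Both formal charges are gone from the drawn product. In it, N3 still bears its methyl group, and C6 still bears its hydrogen. C7 still bears the methylene with the carbonate, now as a substituent on the ring double bond, right beside O4. C5 has become a stereocentre with four different neighbours: hydrogen, the thiophene ring, N3 and C6. The thiophene ring, the methyl group and the carbonate come through as drawn, with none of their own bonds on the list of changes. At the saddle point the reacting atoms C5, C6, C7, O4 and N3 form a ring of five atoms.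

How far a bond has come means the share that it has made of its change in Wiberg bond order between the path's two ends; energies are electronic, at B3LYP-D3(BJ)/def2-SVP, in the gas phase, counted from the complex of the two partners. This step's barrier is 21.7 kcal/mol and its reaction energy -30.2 kcal/mol. The saddle point has C5-C6 at 2.14 Å (bond order 0.37) and O4-C7 at 2.07 Å (bond order 0.33). The 228 steps of its class, computed alike, have a median of 31% for how far the two forming bonds have come at the saddle point, and eight of ten lie between 28% and 33%; here it is 34% on the mean: this step lies at the upper edge of that span, within a point of its end. Cut in two at their median reaction energy, -43.2 kcal/mol, these steps part so: the more downhill half has its saddle points at a median of 29%, the other half at 32%: in this class the bonds have come less far at the saddle points of the more downhill steps; this step is of the less downhill half. Its class beside two others computed alike, in the order of their median reaction energies; each gives that median and the median of how far the bonds have come at the saddle points: this step's class, 228 steps: -43.2 kcal/mol, 31%; a Wolff rearrangement, 96 steps: -23.2 kcal/mol, 40%; a retro-hetero-Diels-Alder loss of sulfur dioxide from a sultine to a diene, 63 steps: +7.4 kcal/mol, 56%. In this step's class the bonds have come within 3 points of the class's median in eight of ten or more of the steps: so much to allow for on a next step of the class; less far the more downhill that next step is. At the more reliable ωB97M-V/def2-TZVP the median reaction energy for the Wolff rearrangement would be about -33 kcal/mol in place of -23.2 kcal/mol.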